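`O=[N+]([O-])c1cccc(-[n:3]2[n:2][cH:8][n:4][n:1]2)c1`

The reactant holds a five-membered ring of four nitrogens and one carbon. N3 carries the aryl ring, and a nitro group stands meta to that attachment. C8 carries the one hydrogen of the tetrazole ring. N3 is bonded to N1 and N2, C8 is bonded to N2 and N4, and N1 is bonded to N4. The reaction as drawn is `O=[N+]([O-])c1cccc(-[n:3]2[n:2][cH:8][n:4][n:1]2)c1>>O=[N+]([O-])c1cccc([N-:3][N+:2]#[CH:8])c1.[N:4]#[N:1]`. Read from the labels, C8-N4 and N3-N1 break. N4 and N1 leave as dinitrogen, and N3, N2 and C8 stay on the aryl ring as a chain, with a negative formal charge on N3 and a positive one on N2.

The step drawn here, read from left to right, is a loss of dinitrogen from a 2-substituted tetrazole to a nitrile imine.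

The forecaster reasoned that the transition state must pay for the lost delocalization of the ring before the triple bond of the dinitrogen fragment forms. It reasoned that a symmetry-allowed path free of radical intermediates would keep the barrier from being enormous. The forecaster expected the nitro group to shave the barrier slightly. It reasoned that the group would stabilize the charge developing at N3. The forecaster judged the nitrile imine a high-energy dipole with only a hydrogen on C8 to help it. It reasoned that losing the ring and its sigma bonds would outweigh the gain of the triple bond in dinitrogen. The step should therefore be clearly uphill. The products should still lie under the saddle point, since the dinitrogen fragment should recover a great deal once free.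

For the energies, unless something else is named, barriers are counted from the reactant at its lowest located minimum and given in electronic energy, in the gas phase, at ωB97M-V/def2-TZVP//B3LYP-D3(BJ)/def2-SVP. The calculation finds a 46.1 kcal/mol barrier at ωB97M-V/def2-TZVP//B3LYP-D3(BJ)/def2-SVP in the gas phase, in electronic energy, above the reactant at its lowest located minimum. The blind forecast of 42.0 kcal/mol for the barrier in electronic energy above the reactant at its lowest located minimum at ωB97M-V/def2-TZVP//B3LYP-D3(BJ)/def2-SVP in the gas phase was 4.1 kcal/mol too low.

The minimum at the reactant end of the path is a starting point of its own, and from it the path shows a 46.1 kcal/mol barrier at ωB97M-V/def2-TZVP//B3LYP-D3(BJ)/def2-SVP in the gas phase, in electronic energy, above the minimum at the reactant end of the path.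

Next comes the level of theory. With the saddle point and the minima on both sides kept as optimised at B3LYP-D3(BJ)/def2-SVP, the barrier in electronic energy above the reactant at its lowest located minimum in the gas phase comes to 38.6 kcal/mol at B3LYP-D3(BJ)/def2-SVP, 47.9 kcal/mol at M06-2X/6-31G(d), 44.9 kcal/mol at M06-2X/def2-TZVP, 49.3 kcal/mol at ωB97X-D/def2-SVP and 46.1 kcal/mol at ωB97M-V/def2-TZVP. Measured as a shift, set against B3LYP-D3(BJ)/def2-SVP, M06-2X/6-31G(d)//B3LYP-D3(BJ)/def2-SVP raises the barrier, counted from the reactant at its lowest located minimum, by 9.3 kcal/mol; both barriers are in electronic energy in the gas phase. In the same way, set against B3LYP-D3(BJ)/def2-SVP, M06-2X/def2-TZVP//B3LYP-D3(BJ)/def2-SVP raises the barrier, counted from the reactant at its lowest located minimum, by 6.3 kcal/mol; both barriers are in electronic energy in the gas phase. Likewise, set against B3LYP-D3(BJ)/def2-SVP, ωB97X-D/def2-SVP//B3LYP-D3(BJ)/def2-SVP raises the barrier, counted from the reactant at its lowest located minimum, by 10.7 kcal/mol; both barriers are in electronic energy in the gas phase.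

The path closes with a reaction energy of 18.3 kcal/mol at ωB97M-V/def2-TZVP//B3LYP-D3(BJ)/def2-SVP in the gas phase, in electronic energy, between the minima at the two ends of the path. The geometry's own level gives a reaction energy of 16.9 kcal/mol at B3LYP-D3(BJ)/def2-SVP in the gas phase, in electronic energy, between the minima at the two ends of the path. The separate molecules give a reaction energy of 19.9 kcal/mol at ωB97M-V/def2-TZVP//B3LYP-D3(BJ)/def2-SVP in the gas phase, in electronic energy, between the separate, relaxed molecules of the two sides. The blind forecast of 29.0 kcal/mol for the reaction energy in electronic energy between the separate, relaxed molecules of the two sides at ωB97M-V/def2-TZVP//B3LYP-D3(BJ)/def2-SVP in the gas phase was 9.1 kcal/mol too high.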